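How high is the barrier of this one step: `C([N:3]([C@@]12C[C@@H]3c4ccccc4[C@H](C2)C[C@@](O1)(CC)C3)CCC[CH2:1][Br:6])c1ccccc1>>c12ccccc1[C@@H]1C[C@@]3([N+:3]4(Cc5ccccc5)[CH2:1]CCC4)O[C@@](C1)(C[C@@H]2C3)CC.[Br-:6]`? Read left to right, the step is a cyclisation in which an amine expels bromide from its own chain. In the reactant, N3 is a neutral tertiary nitrogen: it carries a benzyl group, a four-carbon chain and a carbon of the polycyclic frame, and that frame carbon also bears an oxygen. Three methylene groups of the chain lie between N3 and C1. C1 is the methylene carbon at the chain's terminus, bonded to Br6, and it has two hydrogens and one chain carbon besides. Two bonds change: N3-C1 forms and C1-Br6 breaks. C1 is the one atom common to both. The product holds a new five-membered ring. Its nitrogen N3 bears four carbon substituents and a positive formal charge, and Br6 stands apart as bromide.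

How long are the two bonds at the transition state, and what are their bond orders? The reactant has a C1-Br6 separation of 1.96 Å at the path's start. The optimised saddle point has N3-C1 measuring 2.02 Å and C1-Br6 at 2.54 Å in the transition state. The product shows N3-C1 measuring 1.54 Å at the path's end. As for how far each bond has changed, the Wiberg bond orders stem from GFN2-xTB. The saddle point carries an N3-C1 bond order of 0.35 at the saddle point alongside a C1-Br6 bond order of 0.52.

What does this structure cost in energy? For the energies, values are gas-phase electronic energy, counted from the path's first minimum, where nothing else is named. Coordinates and energies stem from OrbMol v2, which is a neural network potential. The calculation finds a 28.0 kcal/mol barrier for the ring closure. And where does the step end? The two products stand at a reaction energy that comes to 2.8 kcal/mol between the minima at either end, the products lying together as an ion pair. The barrier comes from one starting conformer. The potential mimics ωB97M-V/def2-TZVPD. The reaction energy is uphill only because nothing solvates the ions in the gas phase: in a polar solvent such a ring closure runs downhill, to the ammonium salt.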